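`[BH3-:1][NH3+:6].C1COC(C[CH:3]=[O:7])O1`

Hydrogens sit on both B1 and N6, and one hydrogen and O7 sit on C3 in the drawing `[BH3-:1][NH3+:6].C1COC(C[CH:3]=[O:7])O1>>[BH2:1][NH2:6].C1COC(C[CH2:3][OH:7])O1`. As drawn, from left to right, this step is a transfer of two hydrogens from an amine borane to a carbonyl group. The amine borane `[BH3-:1][NH3+:6]` has B1 joined to N6, with three hydrogens on each atom, a formal minus charge on B1 and a formal plus charge on N6. H1 is one of the hydrogens on B1, and H6 is one of those on N6. The carbonyl partner `[O:7]=[CH:3]CC1OCCO1` is an aldehyde: C3 is double-bonded to O7 and joined to a methylene group. That methylene group is bonded to the acetal carbon of a five-membered ring, which holds two oxygens and two further carbons. B1-H1 breaks and H1-C3 forms, so H1 passes from boron to carbon. H6-N6 breaks and H6-O7 forms, so H6 passes from nitrogen to oxygen. C3-O7 drops to a single bond in the alcohol `[OH:7][CH2:3]CC1OCCO1`, where C3 carries two hydrogens and O7 carries one. B1 and N6 each carry two hydrogens and no formal charge in `BN`. A solvent model enters by single points alone, on the geometries optimised in the gas phase; every barrier here is an electronic energy at B3LYP-D3(BJ)/def2-SVP; a barrier is counted from the separated molecules. This step has a barrier of 6.3 kcal/mol in a conductor-like polarizable continuum model of acetonitrile and one of 7.6 kcal/mol in the SMD (solvation model based on density) continuum model of acetonitrile; that makes a shift of +1.3 kcal/mol. Among the steps counted for the class, 292 in all, the shifts centre on a median of +1.4 kcal/mol, with eight of ten inside +1.1 kcal/mol to +1.6 kcal/mol; this step, itself counted, lies within that span. Should a further step of the class come up, the barrier in the SMD model of acetonitrile is estimated as the one in the conductor-like model of acetonitrile plus 1.4 kcal/mol, the margin being 0.3 kcal/mol, the span's greatest distance from the median; what the margin covers is the shift's spread among the counted steps, not a model's error. For the step at hand, 6.3 kcal/mol plus 1.4 kcal/mol gives 7.7 kcal/mol; in the SMD model of acetonitrile the calculation finds 7.6 kcal/mol; the two lie 0.1 kcal/mol apart, inside the margin; had nothing been added, 1.3 kcal/mol would lie between the two. On the same geometries the more reliable ωB97M-V/def2-TZVP puts this step's gas-phase barrier 7.8 kcal/mol higher than B3LYP-D3(BJ)/def2-SVP does.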